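`C/[N:6]=[C:2](\C1CC1)[N-:1][N+:7]#[C:9]c1ccccc1`

C9-N6 is the bond to be made in `C/[N:6]=[C:2](\C1CC1)[N-:1][N+:7]#[C:9]c1ccccc1>>C[n:6]1[c:2](C2CC2)[n:1][n:7][c:9]1-c1ccccc1`, and no pair of atoms loses its bond outright. The step drawn here, read from left to right, is a ring closure of an N-imidoyl nitrile imine to a 4H-1,2,4-triazole. The reactant is an open chain of five heavy atoms, N6, C2, N1, N7 and C9, and it carries two formal charges: a negative charge on N1 and a positive charge on N7. At one end of the chain, N6 bears a methyl group and is double-bonded to C2. C2 bears a cyclopropyl group and is singly bonded to N1, the anionic nitrogen. N1 is singly bonded to N7, the cationic nitrogen, and N7 is triply bonded to C9, the other end of the chain, which bears a phenyl group. The new bond C9-N6 joins the two chain ends and closes a five-membered ring, with the methyl group now on a ring nitrogen bonded to three carbons. In the same step, C9-N7 drops to a double bond, C2-N6 drops to a single bond and N1-C2 rises to a double bond. The product as drawn carries neither formal charge, and C9 now bears the phenyl group, N6 and N7, while C2 bears the cyclopropyl group, N1 and N6. On geometries from B3LYP-D3(BJ)/def2-SVP throughout: electronic energies in the gas phase, with barriers from the reactant at its lowest located minimum. From B3LYP-D3(BJ)/def2-SVP to ωB97M-V/def2-TZVP this step's barrier goes from 4.3 kcal/mol to 3.7 kcal/mol: by -0.6 kcal/mol. The moves of 65 steps computed alike in its class have the median -1.1 kcal/mol; eight of ten are found in the span from -1.8 kcal/mol to -0.8 kcal/mol: this step lies over the upper end of that span. An estimate for a next step of the class computed alike: its barrier at B3LYP-D3(BJ)/def2-SVP and the class's median on top, 0.7 kcal/mol either way, for the barrier at ωB97M-V/def2-TZVP; eight of ten or more of the counted steps bear that out. With no median added, this step's two barriers, 4.3 kcal/mol and 3.7 kcal/mol, are 0.6 kcal/mol apart; with the median added the sum reads 3.2 kcal/mol and misses by 0.5 kcal/mol: within the allowance; the allowance is the longer of the span's two sides from the median, so a step beyond the end nearer the median can still lie within the allowance. This step is not among the 65 steps counted.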